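Let us stand at the reactant end of the path, where every bond is still as drawn, and take stock. The molecule is `C[Si](C)(C)O[C:4]([O:6][CH2:7][CH:8]=[CH2:1])=[CH2:2]`. Find C4: it carries the silyloxy group, a double bond to the methylene carbon C2, and a single bond to O6. Go on from O6 and you meet the methylene carbon C7, then C8, then the terminal methylene carbon C1. Count those atoms from C2 round to C1 and you have six.

Now look at where the molecule is going: `C[Si](C)(C)O[C:4](=[O:6])[CH2:2][CH2:1][CH:8]=[CH2:7]`. What has to happen? C2-C1 forms, and this joins the two ends of the chain of six atoms. O6-C7 breaks. Around them the double bonds move over by one place. C4-O6 rises to a double bond, and C7-C8 rises to a double bond. C2-C4 drops to a single bond, and C8-C1 drops to a single bond. So the reacting atoms form a ring of six at the transition state, and the calculation finds that ring in the boat shape.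

That leaves you with three questions. Do the making and the breaking go together or one after the other? Where on the way does the transition state lie? How high is it?

Two conventions are needed for the walk. For the bonds, by bond order is meant the Wiberg bond order in the IAO basis. For the energies, energies are given in electronic energy at B3LYP-D3(BJ)/def2-SVP in the gas phase, unless something else is named, and a barrier is counted from the minimum at the reactant end of the path.

Start close to the reactant end and keep your eye on two distances, the gap between the two methylene ends and the carbon-oxygen bond of the allyl part. The calculation gives a point where at 4% of the stretch of the path in which the bonds change the electronic energy at B3LYP-D3(BJ)/def2-SVP in the gas phase is 12.2 kcal/mol above the minimum at the reactant end of the path, with C2-C1 at 2.80 Å (bond order 0.04), O6-C7 at 1.50 Å (0.85).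

Where is the top? According to the calculation, the transition state lies at 36% of the stretch of the path in which the bonds change. What do the two bonds look like there? The same two distances are the thing to read, and at 36% of the stretch of the path in which the bonds change the electronic energy at B3LYP-D3(BJ)/def2-SVP in the gas phase is 21.8 kcal/mol above the minimum at the reactant end of the path, with C2-C1 at 2.52 Å (bond order 0.25), O6-C7 at 1.88 Å (0.47).

How high is that, stated as a barrier? The climb comes out as a barrier of 21.8 kcal/mol in electronic energy above the minimum at the reactant end of the path at B3LYP-D3(BJ)/def2-SVP in the gas phase. On the same geometries the second method yields a barrier of 26.8 kcal/mol in electronic energy above the minimum at the reactant end of the path at ωB97M-V/def2-TZVP//B3LYP-D3(BJ)/def2-SVP in the gas phase.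

Now the question of sequence. The calculation finds that along the path C2-C1 lags behind O6-C7. Can you put a place to each bond? You can. For the bond that is being given up, O6-C7 is half changed at 36% of the stretch of the path in which the bonds change. For the new bond, C2-C1 is half changed at 55% of that stretch. Is there a resting place anywhere between them? On that the calculation is clear: the path runs in one stage.

What remains is the product end. Look once again at the same pair of atoms at each site, the two carbons that are now neighbours and the oxygen and carbon that have parted, and read off where the energy stands, for at 99% of the stretch of the path in which the bonds change the electronic energy at B3LYP-D3(BJ)/def2-SVP in the gas phase is -16.2 kcal/mol above the minimum at the reactant end of the path, with C2-C1 at 1.70 Å (bond order 0.91), O6-C7 at 2.44 Å (0.03).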